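`C[N+:6]([C-:1](c1ccc(F)cc1)[CH:8]=[CH2:2])=[CH2:5]>>C[N:6]1[C:1](c2ccc(F)cc2)=[CH:8][CH2:2][CH2:5]1`

`C[N+:6]([C-:1](c1ccccc1F)[CH:8]=[CH2:2])=[CH2:5]>>C[N:6]1[C:1](c2ccccc2F)=[CH:8][CH2:2][CH2:5]1`

Read from left to right, both reactions drawn here are of one class: each is a 1,5-electrocyclisation of a C-vinyl azomethine ylide.

The two structures differ in the place of one atom: the fluorine of the phenyl ring on C1 stands on the ring carbon opposite the point of attachment in the 4-fluorophenyl member, and on a ring carbon adjacent to that point in the 2-fluorophenyl member. Each reactant is an open-chain ylide. N6 carries a methyl group, a double bond to the methylene carbon C5 and a single bond to C1, and it bears the formal positive charge. C1 bears the formal negative charge and holds the fluorophenyl group and a vinyl group, made up of C8 and its methylene end C2. In both reactions C5-C2 forms and joins the two methylene ends. No bond breaks as drawn: N6-C5 drops to a single bond, C8-C2 drops to a single bond, and C1-C8 rises to a double bond. The fluorophenyl group sits on C1, which is an end of C1-C8 and is bonded to N6 and C8, the neighbours of the two atoms of the new bond. The fluorine itself lies on the phenyl ring, outside the reacting atoms. Each product is a neutral five-membered ring holding one nitrogen. Its ring atoms run N6, C1, C8, C2, C5, with the methyl group on N6 and the fluorophenyl group on C1.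

One set of geometries, from B3LYP-D3(BJ)/def2-SVP, serves both levels; the two barriers have one kind of zero: the reactant at its lowest located minimum; no lower barrier is named where the two lie within 1.0 kcal/mol; every barrier below is an electronic energy in the gas phase. The barriers at B3LYP-D3(BJ)/def2-SVP are 10.6 kcal/mol for the 4-fluorophenyl member and 12.0 kcal/mol for the 2-fluorophenyl member; the 4-fluorophenyl member's is the lower by 1.4 kcal/mol. At ωB97M-V/def2-TZVP the barrier is 9.0 kcal/mol for the 4-fluorophenyl member and 10.6 kcal/mol for the 2-fluorophenyl member; the 4-fluorophenyl member's is the lower by 1.6 kcal/mol. Between B3LYP-D3(BJ)/def2-SVP and ωB97M-V/def2-TZVP the two barriers move by -1.6 kcal/mol (the 4-fluorophenyl member) and -1.4 kcal/mol (the 2-fluorophenyl member): the gap (the 2-fluorophenyl member's barrier less the 4-fluorophenyl member's) goes from +1.4 kcal/mol to +1.6 kcal/mol and so moves by 0.2 kcal/mol. Across 123 counted pairs of 79 reactions in this class, the median size of a barrier's move is 0.8 kcal/mol, that of a gap's move 0.3 kcal/mol; 1.1 kcal/mol or less holds for eight of ten gaps; where the gap is called at B3LYP-D3(BJ)/def2-SVP, in 61 pairs, the order holds at ωB97M-V/def2-TZVP in 50, turns in none and is too close to call in 11; the count holds this pair too. Should a further pair of this class come up, the gap at B3LYP-D3(BJ)/def2-SVP stands for the gap at ωB97M-V/def2-TZVP, give or take 1.1 kcal/mol in eight cases of ten; a barrier by itself moves by 0.8 kcal/mol in the median, at least twice as far as a gap (0.3 kcal/mol); the 1.1 kcal/mol comes from the spread of the gaps' moves and holds nothing of the error of either level. With 0.2 kcal/mol, the move of this pair's gap lies within the 1.1 kcal/mol that eight of ten keep; the order of the two holds, with the 4-fluorophenyl member the lower at B3LYP-D3(BJ)/def2-SVP as at ωB97M-V/def2-TZVP.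

How often such an estimate holds was counted on some computed cases of the class; for further cases it may hold less often.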